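`c1ccc([C:4]#[N+:1][S-:9])cc1.COC[C:3]#[CH:8]>>COC[c:3]1[c:4](-c2ccccc2)[n:1][s:9][cH:8]1`

`Fc1ccccc1[C:4]#[N+:1][S-:9].COC[C:3]#[CH:8]>>COC[c:3]1[c:4](-c2ccccc2F)[n:1][s:9][cH:8]1`

Each of the two reactions drawn here, read from left to right, is a 1,3-dipolar cycloaddition of a nitrile sulfide to an alkyne.

The single change between the two structures is one fluorine atom. The phenyl member has a phenyl group on C4, and the 2-fluorophenyl member has a 2-fluorophenyl group there, with the fluorine on the ring carbon next to the one bonded to C4. This group sits directly on C4, a reacting atom. In each nitrile sulfide, C4 is triply bonded to N1, N1 carries a formal positive charge and is singly bonded to S9, and S9 carries a formal negative charge. The alkyne is the same in both members: a terminal alkyne whose triple bond joins C3 to C8, with a methoxymethyl group on C3 and a hydrogen on C8. Two bonds form in each reaction: C4-C3 and S9-C8. The drawing shows no bond breaking. The triple bonds C4-N1 and C3-C8 appear in the products as ring bonds. Each product is a five-membered isothiazole ring. Its ring atoms run from S9 to N1, C4, C3 and C8, and C8 closes back onto S9. The aryl group of the member stays on C4, the methoxymethyl group stays on C3, and the hydrogen stays on C8.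

Both levels use one set of geometries, optimised at B3LYP-D3(BJ)/def2-SVP; either member's barrier starts from the separated molecules; the barriers are given in electronic energy, in the gas phase; at 1.0 kcal/mol or less a gap counts as too close to call. At B3LYP-D3(BJ)/def2-SVP, the phenyl member has a barrier of 7.1 kcal/mol and the 2-fluorophenyl member one of 5.2 kcal/mol: the two lie 1.9 kcal/mol apart, and the 2-fluorophenyl member has the lower barrier. At ωB97M-V/def2-TZVP one finds a barrier of 10.8 kcal/mol for the phenyl member and of 9.9 kcal/mol for the 2-fluorophenyl member; at 0.9 kcal/mol apart the two are too close to call. From B3LYP-D3(BJ)/def2-SVP to ωB97M-V/def2-TZVP the phenyl member's barrier moves by +3.7 kcal/mol and the 2-fluorophenyl member's by +4.7 kcal/mol; the gap between the two, counted as the 2-fluorophenyl member's barrier less the phenyl member's, changes from -1.9 kcal/mol to -0.9 kcal/mol, by 1.0 kcal/mol. Taking the counted pairs of the class together, 383 pairs of 291 reactions, the sizes of the moves have these medians: 3.8 kcal/mol for a barrier, 0.3 kcal/mol for a gap; for eight of ten gaps the move is 0.7 kcal/mol or less; the order that is called at B3LYP-D3(BJ)/def2-SVP, in 134 pairs, stands at ωB97M-V/def2-TZVP in 111, is turned round in none and is too close to call in 23; the class's count takes in this pair too. When a further pair of the class is taken up, the gap at ωB97M-V/def2-TZVP is estimated as the gap at B3LYP-D3(BJ)/def2-SVP, plus or minus 0.7 kcal/mol in eight cases of ten; against a gap's 0.3 kcal/mol, a barrier's own median move is 3.8 kcal/mol: twice as much or more; the 0.7 kcal/mol comes from the spread of the gaps' moves and says nothing of the error of either level. This pair's gap moves by 1.0 kcal/mol, beyond the allowance of 0.7 kcal/mol; the order of the two is called at B3LYP-D3(BJ)/def2-SVP and too close to call at ωB97M-V/def2-TZVP.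

How often such an estimate holds was counted on some computed cases of the class; for further cases it may hold less often.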